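`CO[C@H:3]1[C:9](=O)[CH:7]=[C:6]1c1ccc(Cl)cc1`

A methoxy group and a hydrogen sit on C3, a para-chlorophenyl group sits on C6, and a carbonyl oxygen sits on C9 in the reactant `CO[C@H:3]1[C:9](=O)[CH:7]=[C:6]1c1ccc(Cl)cc1`. The ring of this molecule has four atoms, all of them carbon. The product is `CO/[CH:3]=[C:6](\c1ccc(Cl)cc1)[CH:7]=[C:9]=O`, an open chain with the carbonyl oxygen at one end and the methoxy group at the other. The step drawn here, read from left to right, is an electrocyclic ring opening of a cyclobutenone to a vinylketene. In the reactant, C3 is a stereocentre bonded to both C9 and C6, and C7, which carries one hydrogen, is joined to C6 by the ring's double bond. The C9-C3 bond breaks, and no bond forms between atoms that were unbonded in the reactant. C6-C3 rises to a double bond, C7-C6 drops to a single bond, and C9-C7 rises to a double bond. C9 then holds two double bonds, one to C7 and one to its oxygen, and it is bonded to no other atom. C3 is now an alkene carbon with its hydrogen and methoxy group, and its stereocentre is gone. Across the new double bond, as drawn, the methoxy group stands cis to the para-chlorophenyl group and trans to C7. Each reaction energy is taken between the reactant and the product, each at its lowest located minimum; the energies are electronic, in the gas phase; both levels are run on one set of geometries, from B3LYP-D3(BJ)/def2-SVP. The reaction energy of this step is -0.6 kcal/mol at B3LYP-D3(BJ)/def2-SVP, 1.5 kcal/mol at ωB97M-V/def2-TZVP; the shift is +2.1 kcal/mol; so the reaction energy changes sign with the level. Within the class, over 919 counted steps, shifts run from +1.2 kcal/mol to +4.1 kcal/mol in eight cases of ten, with a median of +2.6 kcal/mol; this step, one of those counted, lies inside that span. With a further step of this class in hand, the reaction energy at ωB97M-V/def2-TZVP is estimated as the one at B3LYP-D3(BJ)/def2-SVP plus 2.6 kcal/mol, usually to within 1.5 kcal/mol, that span's farthest reach from its median; it is the shift's spread that the margin measures: how near either level comes to the true value is another matter. This step by the rule: -0.6 kcal/mol plus 2.6 kcal/mol comes to 2.0 kcal/mol, where ωB97M-V/def2-TZVP gives 1.5 kcal/mol; the difference, 0.5 kcal/mol, is inside the margin.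

How often such an estimate holds was counted on some computed cases of the class; for further cases it may hold less often.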